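Question: for the rearrangement `O=C1C[N:8](O)[CH:3]1[N:9]=[C:4]=O>>O=C1C[N:8](O)[C:4](=O)[N:9]=[CH:3]1`, how high is the barrier at each of the levels applied to the same set of optimised structures?

Answer. Begin with the reactant `O=C1C[N:8](O)[CH:3]1[N:9]=[C:4]=O` as drawn. It holds a ring of four atoms: a ketone carbon, a methylene group, N8 and C3. N8 carries a hydroxyl group. C3 is bonded to N8, to the ketone carbon, to one hydrogen and to N9, and N9 belongs to an isocyanate group whose carbon is C4. C4 carries its own oxygen and has no link to the ring other than through N9.

The product `O=C1C[N:8](O)[C:4](=O)[N:9]=[CH:3]1` has a ring of six atoms. To get there, N8-C4 forms and N8-C3 breaks. N8 thus passes from C3 to the isocyanate carbon, and the atoms N9 and C4 become ring members. In the drawing, C4-N9 drops to a single bond and C3-N9 rises to a double bond, while the ketone, the methylene group and the hydroxyl group on N8 stay as they were. At the saddle point the reacting atoms N8, C3, N9 and C4 form a ring of four atoms.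

The saddle point and the minima on both sides were optimised at B3LYP-D3(BJ)/def2-SVP; the other levels are single points on those structures. Two things are open. How high is the barrier at the geometry's own level? What does each other level give for it?

A convention comes before any energy: unless something else is named, an energy here is an electronic energy at B3LYP-D3(BJ)/def2-SVP in the gas phase, and a barrier is counted from the minimum at the reactant end of the path.

The calculation finds that with the saddle point and the minima on both sides kept as optimised at B3LYP-D3(BJ)/def2-SVP, the barrier in electronic energy above the minimum at the reactant end of the path in the gas phase comes to 39.3 kcal/mol at B3LYP-D3(BJ)/def2-SVP, 40.7 kcal/mol at B3LYP/def2-SVP and 41.3 kcal/mol at M06-2X/def2-TZVP.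

The reaction energies take the same order of levels. The geometry's own level yields a reaction energy of -13.8 kcal/mol in electronic energy between the minima at the two ends of the path at B3LYP-D3(BJ)/def2-SVP in the gas phase. With the dispersion term left out comes a reaction energy of -12.5 kcal/mol in electronic energy between the minima at the two ends of the path at B3LYP/def2-SVP//B3LYP-D3(BJ)/def2-SVP in the gas phase. The third level has a reaction energy of -11.7 kcal/mol in electronic energy between the minima at the two ends of the path at M06-2X/def2-TZVP//B3LYP-D3(BJ)/def2-SVP in the gas phase.

Now the shifts in the barrier against the geometry's own level. For the dispersion term, at B3LYP-D3(BJ)/def2-SVP, in electronic energy, the D3(BJ) dispersion term lowers the barrier, counted from the minimum at the reactant end of the path, by 1.4 kcal/mol. For the third level, going from B3LYP-D3(BJ)/def2-SVP to M06-2X/def2-TZVP//B3LYP-D3(BJ)/def2-SVP, in electronic energy in the gas phase, raises the barrier, counted from the minimum at the reactant end of the path, by 2.0 kcal/mol.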